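I begin with the ring in which the bonds change, and for that I write the step out: `C1C[C:8](=[CH2:9])[C:5]1=[CH2:2].CC[C:4](C)=[S:6]>>CC[C@@:4]1(C)[CH2:2][C:5]2=[C:8](CC2)[CH2:9][S:6]1`. At the saddle point the reacting atoms form a ring of six atoms: C2, C5, C8, C9, S6 and C4. The shape there is exo, with ethyl as the reference group. The step drawn here, read from left to right, is a hetero-Diels-Alder reaction of a diene with a thiocarbonyl compound. C2 and C9 are the methylene ends of the diene. C4 and S6 are the thiocarbonyl pair. Two bonds form: C2-C4 and C9-S6. C4-S6 drops to a single bond. C2-C5 drops to a single bond. C8-C9 drops to a single bond. C5-C8 rises to a double bond.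

The bonds are done. Now the energy. The saddle point and the minima on both sides were optimised at B3LYP-D3(BJ)/def2-SVP, and every other level here is a single point on those structures. Two questions stay open. How high is the barrier at each level? How far does the reaction energy differ from level to level? Unless something else is named, an energy here is an electronic energy at B3LYP-D3(BJ)/def2-SVP in the gas phase and a barrier is counted from the separated molecules.

I take the geometry's own level now. The computed climb is a 6.3 kcal/mol barrier at B3LYP-D3(BJ)/def2-SVP in the gas phase, in electronic energy, above the separated molecules. For the whole step I have a -37.5 kcal/mol reaction energy at B3LYP-D3(BJ)/def2-SVP in the gas phase, in electronic energy, between the separate, relaxed molecules of the two sides.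

Next I keep the functional and change the basis set. The climb comes out as a 9.8 kcal/mol barrier at B3LYP-D3(BJ)/def2-TZVP//B3LYP-D3(BJ)/def2-SVP in the gas phase, in electronic energy, above the separated molecules. The whole step carries a -31.4 kcal/mol reaction energy at B3LYP-D3(BJ)/def2-TZVP//B3LYP-D3(BJ)/def2-SVP in the gas phase, in electronic energy, between the separate, relaxed molecules of the two sides. Set against B3LYP-D3(BJ)/def2-SVP, B3LYP-D3(BJ)/def2-TZVP//B3LYP-D3(BJ)/def2-SVP raises the barrier, counted from the separated molecules, by 3.5 kcal/mol; both barriers are in electronic energy in the gas phase.

I go back to the basis set of the geometry and change the functional. Here the climb is an 11.8 kcal/mol barrier at ωB97X-D/def2-SVP//B3LYP-D3(BJ)/def2-SVP in the gas phase, in electronic energy, above the separated molecules. The whole step carries a -43.2 kcal/mol reaction energy at ωB97X-D/def2-SVP//B3LYP-D3(BJ)/def2-SVP in the gas phase, in electronic energy, between the separate, relaxed molecules of the two sides. Set against B3LYP-D3(BJ)/def2-SVP, ωB97X-D/def2-SVP//B3LYP-D3(BJ)/def2-SVP raises the barrier, counted from the separated molecules, by 5.5 kcal/mol; both barriers are in electronic energy in the gas phase.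

Two levels remain, each with a functional and a basis set of its own. I take the related name now. The calculation reaches a 13.2 kcal/mol barrier at ωB97M-V/def2-TZVP//B3LYP-D3(BJ)/def2-SVP in the gas phase, in electronic energy, above the separated molecules. For the step as a whole I note a -40.1 kcal/mol reaction energy at ωB97M-V/def2-TZVP//B3LYP-D3(BJ)/def2-SVP in the gas phase, in electronic energy, between the separate, relaxed molecules of the two sides. Set against B3LYP-D3(BJ)/def2-SVP, ωB97M-V/def2-TZVP//B3LYP-D3(BJ)/def2-SVP raises the barrier, counted from the separated molecules, by 6.9 kcal/mol; both barriers are in electronic energy in the gas phase.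

One level is left. The climb stands as a 10.2 kcal/mol barrier at M06-2X/6-311+G(d,p)//B3LYP-D3(BJ)/def2-SVP in the gas phase, in electronic energy, above the separated molecules. The whole step carries a -40.1 kcal/mol reaction energy at M06-2X/6-311+G(d,p)//B3LYP-D3(BJ)/def2-SVP in the gas phase, in electronic energy, between the separate, relaxed molecules of the two sides. Set against B3LYP-D3(BJ)/def2-SVP, M06-2X/6-311+G(d,p)//B3LYP-D3(BJ)/def2-SVP raises the barrier, counted from the separated molecules, by 3.9 kcal/mol; both barriers are in electronic energy in the gas phase.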